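`CO/C([CH+:9][CH:3]=[CH2:5])=[CH:1]\[c:7]1ccccc1`

The bonds to make and to cut back are C5-C1 and C5-C3, in this reaction: `CO/C([CH+:9][CH:3]=[CH2:5])=[CH:1]\[c:7]1ccccc1>>COC1=[CH:9][CH+:3][CH2:5][C@@H:1]1[c:7]1ccccc1`. The step drawn here, read from left to right, is a 4 pi electrocyclic ring closure of a pentadienyl cation.

The reactant is an open chain of five carbons carrying a positive charge. Read along the chain, it starts at C5, a methylene end, which is double-bonded to C3. C3 is joined by a single bond to C9, the carbon that bears the drawn positive charge and one hydrogen. C9 is joined to a carbon with a methoxy group on it, and that carbon is double-bonded to C1. C1 holds one hydrogen and, through C7, a phenyl ring. The methoxy group and the phenyl ring are drawn on the same side of that double bond. The two ends of the chain are therefore C5, with two hydrogens and no other group, and C1, with its phenyl ring, while the methoxy group stands on the carbon next to C1, inside the chain.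

C5-C1 forms, and it is the one new bond of the step. C5-C3 drops to a single bond. The double bond at C1 is given up as well, and the drawn product has its double bond between the methoxy-bearing carbon and C9. The product is a five-membered carbon ring made of C1, C5, C3, C9 and the methoxy-bearing carbon. C5 is now a ring methylene, C3 bears the drawn positive charge, and C1 is a stereocentre with its hydrogen and phenyl ring.

On geometries from B3LYP-D3(BJ)/def2-SVP throughout: electronic energies in the gas phase, with barriers from the reactant at its lowest located minimum. -2.1 kcal/mol: by so much this step's barrier moves from B3LYP/def2-SVP, 10.9 kcal/mol, to B3LYP-D3(BJ)/def2-SVP, 8.8 kcal/mol. Over 188 steps of the class, computed alike, that change has a median of -1.3 kcal/mol; its middle eight tenths run from -2.4 kcal/mol to -0.2 kcal/mol: this step lies inside that span. In eight of ten or more of these steps the class's median, added to the barrier at B3LYP/def2-SVP, gave the barrier at B3LYP-D3(BJ)/def2-SVP to within 1.1 kcal/mol: on a next step of the class computed alike allow for that much. On this step itself 10.9 kcal/mol with the median added gives 9.6 kcal/mol, 0.8 kcal/mol from the 8.8 kcal/mol at B3LYP-D3(BJ)/def2-SVP: within that allowance; without the median added the miss is 2.1 kcal/mol; this step is itself among the 188 steps counted.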